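A: What does it cost this amine to close a ring on its own bromide?

B: At the transition state of this step, how much of the new bond to nitrogen is there, and how much of the old bond to bromine? Take the reaction as drawn: `[CH2:4](CCC[N:3](C(C)(C)C)CC(N1[C@@H](C(=O)Nc2nc3ccc(cc3s2)OC(F)(F)F)CCC1)=O)[Br:6]>>C(Oc1ccc2c(c1)sc(n2)NC(=O)[C@@H]1N(C(C[N+:3]2(C(C)(C)C)[CH2:4]CCC2)=O)CCC1)(F)(F)F.[Br-:6]`

The change drawn is a displacement of bromide by an amine of the same chain, which closes a ring.

Now read the structures. N3-C4 forms and C4-Br6 breaks. N3 is a tertiary amine nitrogen: it carries a tert-butyl group, a four-carbon chain and a methylene group bonded to an amide carbonyl. C4 is the methylene end of that chain, and it bears Br6. Three further methylene groups link C4 to N3. The new ring in the product has five atoms. Its ring nitrogen carries a formal positive charge, and bromide stands beside it as an anion. Beyond the amide lie a pyrrolidine ring, a second amide and a benzothiazole with its trifluoromethoxy group, and none of their bonds changes.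

So what are the lengths of the two reacting bonds at the saddle point, and what are their bond orders? For the bond that breaks, the computation finds C4-Br6 of length 1.95 Å at the path's reactant end. Beside it, the saddle point shows 1.99 Å for N3-C4 and 2.62 Å for C4-Br6 at the saddle. The new bond in the product has N3-C4 at 1.54 Å at the path's product end.

How far has each bond changed? Note that Wiberg bond orders were computed with GFN2-xTB. The computed structure shows N3-C4 with a bond order of 0.38 in the transition structure, beside C4-Br6 with a bond order of 0.48.

How large is the barrier, and where does the step finish? For the energies, the zero is the path's first minimum, in gas-phase free energy (low modes after Grimme, 1 atm and 298 K), unless noted. Behind energies and coordinates stands OrbMol v2 (a neural network potential). This ring closure comes out with a barrier of 34.4 kcal/mol. For the step as a whole, the computation returns a reaction energy of 18.7 kcal/mol between the path's two minima, where the products lie together as an ion pair. The barrier is that of one starting conformer. The potential stands in for ωB97M-V with def2-TZVPD. The uphill reaction energy belongs to the gas phase. A polar solvent stabilises the ammonium and bromide ions, and there such a ring closure runs downhill.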